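Take the reaction as drawn: `C(CC(=O)OC[C@@H]1[C@H](NC(=O)O1)C[N:1]1CCN(c2ccccc2)CC1)C.[Br:5][CH2:7]C=C>>N1(CC[N+:1](CC1)([CH2:7]C=C)C[C@@H]1[C@@H](COC(CCC)=O)OC(N1)=O)c1ccccc1.[Br-:5]`. N1 is a piperazine nitrogen bonded to three carbons: two of its ring and a methylene that links it to a carbamate ring. The other piperazine nitrogen bears a phenyl group. C7 is a methylene carrying Br5 and a vinyl group.

Which bonds have to change? N1-C7 forms and C7-Br5 breaks. N1 bears a positive charge in the product, and Br5 stands as bromide. The change drawn is a halide displacement at carbon by a tertiary amine.

What might the structures say about the barrier and the bond lengths? The forecaster reasoned that two neutral partners would become a charge-separated pair. The forecaster expected a late transition state because charge separation would be costly. It reasoned that the bromide would leave largely before the new bond repaid that cost. The vinyl group should help the barrier, and bromide should serve as a good leaving group. The forecaster judged that the three carbons on N1 would cost some energy around the forming bond. The forecaster concluded that C7-Br5 would be strongly stretched and that N1-C7 would be fairly advanced.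

How long are the two bonds at the transition state? Two lengths give the scale: C7-Br5 at 1.96 Å at the start of the path, and N1-C7 at 1.53 Å at the path's end. The saddle point shows an N1-C7 distance of 2.01 Å and C7-Br5 at 2.58 Å at the saddle. For the forming bond, the forecast of 2.05 Å for N1-C7 proved 0.04 Å too long. The guess of 2.50 Å for C7-Br5 turned out 0.08 Å too short.

How much bonding do those lengths carry? GFN2-xTB gave charges and Wiberg bond orders. The calculation gives N1-C7 with a bond order of 0.34 at the transition state and C7-Br5 with a bond order of 0.45.

Where does the charge go? The substrate has given up charge at the transition state, and the allyl bromide has taken up charge at the saddle point.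

How high is the barrier? Barriers count from the two partners' complex, in gas-phase electronic energy, unless said otherwise. The source of both energies and geometries is a neural network potential, OrbMol v2. This step comes out with a barrier of 31.3 kcal/mol. The blind guess of 18.0 kcal/mol for the barrier lay 13.3 kcal/mol too low. The path was traced from a single initial conformer. The potential aims to copy ωB97M-V/def2-TZVPD.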